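Student: What exactly happens in this step: `C([NH2+:9][C@]([O-:1])(c1sc(c(c1OCC(=O)O)Br)-c1cccc(c1)OC)OCC(F)(F)F)CC.[nH:8]1cccc[c:2]1=[O:7]>>c1(Br)c(OCC(O)=O)c(sc1-c1cccc(c1)OC)[C@](OCC(F)(F)F)([NH:9]CCC)[OH:1].[OH:7][c:2]1cccc[n:8]1`?

Tutor: Read the labels. O1-H8 forms and H9-O7 forms; N9-H9 breaks and N8-H8 breaks. So each of the two hydrogens changes partner: H8 goes from N8 to O1, and H9 goes from N9 to O7.

Now look at the neighbours of these atoms. In the substrate, N9 carries a formal positive charge, a propyl group and two hydrogens, one of them H9. O1 carries a formal negative charge. N9 and O1 sit on the same carbon, which also bears a trifluoroethoxy group and a thiophene ring. That ring has a bromine, a methoxyphenyl group and an oxygen-linked acetic acid chain on it. In the pyridone, H8 sits on N8, and O7 is double-bonded to C2, the ring atom next to N8. In the products, N9 is neutral and has one hydrogen, O1 carries the former H8, O7 carries the former H9, and N8 has no hydrogen.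

The drawing shows a proton relay through 2-pyridone which converts a zwitterionic tetrahedral adduct into the neutral form.

How long are the four bonds at the saddle point? Take the two bonds that break: the optimised geometry shows N9-H9 at 1.04 Å at the path's start and an N8-H8 distance of 1.05 Å in the path's first minimum. Which of them is the shorter one at the transition state? N9-H9 in the transition state, 1.10 Å, is shorter than N8-H8, 1.35 Å. And which of the two new bonds? O1-H8 in the transition structure, 1.15 Å, is shorter than H9-O7, 1.49 Å. For comparison, the computation yields O1-H8 at 0.99 Å at the path's product end and an H9-O7 distance of 1.00 Å at the path's product end.

Lengths are one measure; for the other, GFN2-xTB supplied the bond orders, of Wiberg's kind. How far has each bond changed at the transition state? The two new bonds show a bond order of 0.51 for O1-H8 in the transition structure and a bond order of 0.19 for H9-O7. The two bonds that break show a bond order of 0.69 for N9-H9 and a bond order of 0.36 for N8-H8. One more bond belongs here. O7-C2 is a double bond in the pyridone and becomes single in the product. The saddle point has a bond order of 1.38 for O7-C2 at the saddle point.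

Now to the energies: values are gas-phase free energy (low modes treated after Grimme, 298 K, 1 atm), measured from the minimum at the start of the path, save where noted; in that minimum the molecules lie together as one complex. The neural network potential OrbMol v2 yielded the energies and geometries. How high is the step, then? It has a barrier that comes to 1.2 kcal/mol. And how do the two sides compare? The step comes out with a reaction energy of -1.5 kcal/mol between the minima at either end, the products lying together as one complex. The path was followed from a single initial conformer. The potential stands in for ωB97M-V/def2-TZVPD. The energy of the saddle point was lowered by three tenths of a kcal/mol, a shift fitted to DFT on like steps.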